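The forecaster reasoned that this step would be a plain thermal shift of a methyl group from one side of the ring nitrogen to the other. The starting material is `C[C:5]1([CH3:6])CO[CH:3]=[N:8]1`, a five-membered ring in which C5 carries two methyl groups and sits next to N8, while C3 lies between N8 and the ring oxygen. In the product `C[C:5]1=[N:8][C@@H:3]([CH3:6])OC1` one of those methyl groups, C6, has moved. On the drawings C5-C6 breaks and C6-C3 forms. The C5-N8 bond rises to a double bond and the C3-N8 bond drops to a single bond. The four reacting atoms C5, C6, C3 and N8 make a four-membered ring at the transition state.

The forecaster pictured the methyl carbon bridging over the nitrogen, partly bonded to both carbons at once. It reasoned that a saturated carbon would have nothing suitable to offer for spanning two centres with a third atom in between. With no charge, radical or catalyst to help, the forecaster thought that the price would be close to that of cutting a carbon-carbon single bond, and that the new bond would pay back only part of it. The barrier was therefore expected to stand above those of ordinary pericyclic steps.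

On the geometry, the forecaster argued that the carbon next to oxygen would give up its conjugation with the nitrogen on becoming saturated, so that the product should lie above the starting material. It inferred that a step with such an energy balance would push the saddle point toward the product side. The forecaster concluded that the transition state would be late, with the two partial bonds expected to be of nearly equal length and the breaking one a touch the longer.

Now to what the calculation gives, geometry to begin with. The starting material has a C5-C6 distance of 1.53 Å at the reactant end of the path, and the finished compound has a C6-C3 distance of 1.52 Å at the product end of the path. Between these two ordinary single bonds the calculation finds a saddle point with lengths of 2.30 Å for C6-C3 and 2.38 Å for C5-C6 at the transition state. The motion across it is marked by a single imaginary frequency of 1263i cm-1.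

How much bonding does the travelling methyl group keep at that point? A word on terms: by bond order is meant the Wiberg bond order in the IAO basis, by charge the IAO charge, at B3LYP-D3(BJ)/def2-SVP. The calculation gives a C6-C3 bond order of 0.28 at the transition state and a C5-C6 bond order of 0.26. On the ring side it gives a C5-N8 bond order of 1.28 and a C3-N8 bond order of 1.21. The methyl carbon itself starts as C6 with a charge of -0.38 e at the reactant end of the path, and the calculation then shows C6 with a charge of -0.67 e at the transition state. As a measure of the position along the path, the two forming and breaking bonds have made 51% of their change in bond order on average.

That leaves the cost. For the energies, barriers are counted from the minimum at the reactant end of the path; unless something else is named they are given in electronic energy, in the gas phase, at ωB97M-V/def2-TZVP//B3LYP-D3(BJ)/def2-SVP. The calculation puts the two ring compounds apart by a reaction energy of 2.3 kcal/mol in electronic energy between the minima at the two ends of the path at ωB97M-V/def2-TZVP//B3LYP-D3(BJ)/def2-SVP in the gas phase. For the climb itself, the same saddle point gives a barrier in electronic energy above the minimum at the reactant end of the path in the gas phase of 112.7 kcal/mol at B3LYP-D3(BJ)/def2-SVP, 114.7 kcal/mol at M06-2X/def2-TZVP and 113.6 kcal/mol at ωB97M-V/def2-TZVP.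

The verdicts can now be taken one at a time. On the new bond to C3: the blind forecast of 2.05 Å for C6-C3 at the transition state came out 0.25 Å too short. On the old bond to C5: the forecast of 2.10 Å for C5-C6 came out 0.28 Å too short. On the place of the saddle point along the path: the blind forecast that the transition state would be late does not hold: the transition state is central. On the height of the climb: the blind forecast of 64.0 kcal/mol for the barrier in electronic energy above the minimum at the reactant end of the path at ωB97M-V/def2-TZVP//B3LYP-D3(BJ)/def2-SVP in the gas phase came out 49.6 kcal/mol too low.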